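I start from what is drawn. The reactant is `CC(C)C/[CH:7]=[CH:3]/[O:9][CH2:6]/[CH:8]=[CH:2]/C`. O9 sits in the middle of the reacting chain. On one side it is bonded to C3, and C3 is doubly bonded to C7. C7 carries an isobutyl group. On the other side O9 is bonded to the methylene carbon C6. C6 is bonded to C8, and C8 is doubly bonded to C2. C2 carries a methyl group. So I have a vinyl ether and an allyl unit sharing one oxygen.

Now the product, `CC(C)C[C@H:7]([C@@H:2](C)[CH:8]=[CH2:6])[CH:3]=[O:9]`. C7 and C2 are joined there. O9 and C6 are not. C3 with O9 is an aldehyde group, and C6 is a terminal methylene end. I list the changes. C7-C2 forms. O9-C6 breaks. C3-O9 rises to a double bond. C6-C8 rises to a double bond. C7-C3 drops to a single bond. C8-C2 drops to a single bond. The reacting atoms C7, C3, O9, C6, C8 and C2 close a ring of six atoms at the transition state, and its shape in the calculation is a chair.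

What is open? Where on the path does the transition state lie? How high is it? Do C7-C2 and O9-C6 change at one time, or one after the other?

I need conventions to go on. For the bonds, by bond order is meant the Wiberg bond order in the IAO basis. For the heights, energies are given in electronic energy at B3LYP-D3(BJ)/def2-SVP in the gas phase, unless something else is named, and a barrier is counted from the minimum at the reactant end of the path.

I walk the path from the reactant end. I stop at the top, and I look at the two ends of the chain, C7 and C2, and at the link between O9 and C6. In the computed path, 42% into the stretch of the path in which the bonds change, the electronic energy at B3LYP-D3(BJ)/def2-SVP in the gas phase stands at 25.2 kcal/mol above the minimum at the reactant end of the path; C7-C2 is 2.39 Å long (bond order 0.30), O9-C6 is 1.99 Å long (0.38). As for the location of the saddle point, the transition state lies at 42% of the stretch of the path in which the bonds change.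

That stop gives me the height. The climb comes out as a 25.2 kcal/mol barrier in electronic energy above the minimum at the reactant end of the path at B3LYP-D3(BJ)/def2-SVP in the gas phase. On the same geometries the second method yields a 31.0 kcal/mol barrier in electronic energy above the minimum at the reactant end of the path at ωB97M-V/def2-TZVP//B3LYP-D3(BJ)/def2-SVP in the gas phase.

Next, the sequence question. I follow each of the two bonds along the whole stretch. The calculation finds that along the path O9-C6 changes before C7-C2.

One stop remains, close to the product end. I look again at the same two distances, and at what is left of the link from O9 to C6. There, 96% into the stretch of the path in which the bonds change, the electronic energy at B3LYP-D3(BJ)/def2-SVP in the gas phase stands at 2.7 kcal/mol above the minimum at the reactant end of the path; C7-C2 is 1.74 Å long (bond order 0.86), O9-C6 is 2.49 Å long (0.03).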